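What actually happens when `O=C=CBr` meets `CC(C)OCC=O`, and how high is the barrier between them?

Let us begin at the reactant end and read the two molecules as drawn. In `O=[C:5]=[CH:8]Br` the carbon C5 carries a double bond to its own oxygen and a second double bond to C8, and C8 carries the bromine and a hydrogen. In `CC(C)OC[CH:6]=[O:3]` the carbon C6 is the aldehyde carbon, double-bonded to O3, and it is linked through a methylene group and an ether oxygen to an isopropyl group.

Now look at the product, `CC(C)OC[C@@H]1OC(=O)[C@H]1Br`. It holds a four-membered ring of three carbons and one oxygen, with the bromine on one ring carbon, a carbonyl group on the next and the side chain with the ether on the third.

Reading the labels across the reaction, C8 ends up bonded to C6, and C5 ends up bonded to O3. So two bonds form: C8-C6 and C5-O3. Two others stay in place: C8-C5 drops to a single bond, and C6-O3 drops to a single bond.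

That leaves two questions open. Where on the path does the transition state lie? And do C8-C6 and C5-O3 change together or one after the other?

To follow this we need two conventions. Unless something else is named, an energy here is an electronic energy at B3LYP-D3(BJ)/def2-SVP in the gas phase, and a barrier is counted from the complex of the two partners. Also, by bond order is meant the Wiberg bond order in the IAO basis, by charge the IAO charge.

Take the reactant end of the stretch, and look at the two gaps across which the new bonds are to form. At 1% of the stretch of the path in which the bonds change the electronic energy at B3LYP-D3(BJ)/def2-SVP in the gas phase is 10.5 kcal/mol above the complex of the two partners, with C8-C6 at 2.67 Å (bond order 0.04), C5-O3 at 2.29 Å (0.07).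

Now move along to the top of the climb, the saddle point between the two ends. The transition state comes at 31% of the stretch of the path in which the bonds change, and judged by how far the bond changes have come, the transition state is early. The calculation puts the climb at a barrier in electronic energy above the complex of the two partners at B3LYP-D3(BJ)/def2-SVP in the gas phase that comes to 20.4 kcal/mol. A second calculation, right beside it, gives a barrier in electronic energy above the complex of the two partners at ωB97M-V/def2-TZVP//B3LYP-D3(BJ)/def2-SVP in the gas phase that comes to 22.4 kcal/mol.

On to the second question. Take each new bond on its own and ask where along the stretch it passes the midpoint of its change. In the calculation, C8-C6 is half changed at 43% of the stretch of the path in which the bonds change, and C5-O3 is half changed at 35% of that stretch. Seen whole, the path has a single stage.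

Last, go on to the product end of the stretch, where the ring of the product comes into view. At 97% of the stretch of the path in which the bonds change the electronic energy at B3LYP-D3(BJ)/def2-SVP in the gas phase is 13.0 kcal/mol below the complex of the two partners, with C8-C6 at 1.61 Å (bond order 0.94), C5-O3 at 1.38 Å (0.98).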